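The forecaster could see the drawn structures and the bonds that change, and it could see none of the computed numbers. The step as drawn is `C[CH-:2]/[NH+:7]=[N:8]\O.C[CH2:4]C>>C[CH:2]([NH:7][NH:8]O)[CH:4](C)C`. Partner A is `C[CH-:2]/[NH+:7]=[N:8]\O`, which bears C2, N7 and N8, and partner B is `C[CH2:4]C`, which bears H4 and C4. In partner A, C2 carries a methyl group and a formal negative charge. C2 is joined to N7, which bears a formal positive charge and a double bond to N8. N8 carries the hydroxyl group. In partner B, C4 is the central carbon, with two methyl groups and H4. C2-C4 and N8-H4 form and C4-H4 breaks, and the nitrogen-nitrogen link is drawn single in the product.

The forecaster pictured an attack of C2 on C4 with delivery of H4 to N8. It reasoned that the alkane bond C4-H4 would be strong and nonpolar. The forecaster argued that the positive N7 would temper the nucleophilicity of C2. It expected the hydroxyl group to make N8 a somewhat weaker acceptor of hydrogen. The forecaster judged the barrier by balancing the new carbon-carbon and nitrogen-hydrogen bonds against the breaking of the alkane bond. At the transition state it expected H4 to stand close to N8. It expected C2 to be still at a long distance from C4. The forecaster concluded that these two distances would describe a central transition state.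

The height of the climb is the opening question. What follows is electronic energy at ωB97M-V/def2-TZVP on geometries from B3LYP-D3(BJ)/def2-SVP in the gas phase wherever nothing else is named, with each barrier counted from the complex of the two partners. On the geometries optimised at B3LYP-D3(BJ)/def2-SVP, the saddle point's and those of the minima on both sides, the barrier in electronic energy above the complex of the two partners in the gas phase comes to 47.0 kcal/mol at B3LYP-D3(BJ)/def2-SVP, 47.2 kcal/mol at M06-2X/def2-TZVP and 46.4 kcal/mol at ωB97M-V/def2-TZVP. The blind forecast of 35.0 kcal/mol for the barrier in electronic energy above the complex of the two partners at ωB97M-V/def2-TZVP//B3LYP-D3(BJ)/def2-SVP in the gas phase came out 11.4 kcal/mol too low. The step as a whole comes to a -27.4 kcal/mol reaction energy in electronic energy between the minima at the two ends of the path at ωB97M-V/def2-TZVP//B3LYP-D3(BJ)/def2-SVP in the gas phase.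

Which pair of frontier orbitals lies closer? Partner A has the HOMO of partner A at -4.5 eV at B3LYP-D3(BJ)/def2-SVP and the LUMO of partner A at 0.2 eV at B3LYP-D3(BJ)/def2-SVP. Partner B has the HOMO of partner B at -8.9 eV at B3LYP-D3(BJ)/def2-SVP and the LUMO of partner B at 1.6 eV at B3LYP-D3(BJ)/def2-SVP. The gap from the HOMO of partner A to the LUMO of partner B at B3LYP-D3(BJ)/def2-SVP, 6.0 eV, is smaller than the gap from the HOMO of partner B to the LUMO of partner A at B3LYP-D3(BJ)/def2-SVP, 9.0 eV.

The geometry of the saddle point comes next. The new carbon-carbon bond settles at a C2-C4 distance of 1.55 Å at the product end of the path, while the saddle point has a C2-C4 distance of 2.45 Å at the transition state. The forecast of 2.25 Å for C2-C4 came out 0.20 Å too short. The migrating hydrogen starts from a C4-H4 distance of 1.10 Å at the reactant end of the path and then stands at a C4-H4 distance of 1.42 Å at the transition state. On the receiving nitrogen the product carries an N8-H4 distance of 1.02 Å at the product end of the path, while the saddle point has an N8-H4 distance of 1.27 Å at the transition state. The forecast of 1.35 Å for N8-H4 came out 0.08 Å too long, which counts as a hit.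

Charges and bond orders complete the description, and the bond orders are of Wiberg's kind, in the IAO basis and the charges are IAO charges, at B3LYP-D3(BJ)/def2-SVP. At the attacking carbon the calculation places -0.18 e on C2 at the reactant end of the path and -0.02 e on C2 at the transition state. The carbon that gives up its hydrogen has -0.22 e on C4 at the reactant end of the path and -0.25 e on C4 at the transition state. The migrating hydrogen itself has 0.13 e on H4 at the reactant end of the path and 0.18 e on H4 at the transition state. Between the two molecules the saddle point shows a net charge of 0.02 e on partner A at the transition state and a net charge of -0.02 e on partner B at the transition state.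

The three bonds that form or break appear as C2-C4 with a bond order of 0.35 at the transition state, N8-H4 with a bond order of 0.49 and C4-H4 with a bond order of 0.43. C2-N7, though drawn single on both sides, appears with a bond order of 1.34 at the transition state. Along the path the bonds change in one stage. How far has each bond come? C2-C4 has made 36% of its change in bond order at the transition state, N8-H4 has made 55% of its change in bond order, and C4-H4 has made 54% of its change in bond order. The three forming and breaking bonds have made 48% of their change in bond order on average, and the optimised structure has a synchronicity of 0.87 at the transition state. The blind forecast that the transition state would be central holds: the saddle point is central.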